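Given the reaction `O=[C:4]([N:8]=[N+:2]=[N-:6])[C:1]1(c2ccccc2F)CC1>>[N:6]#[N:2].O=[C:4]=[N:8][C:1]1(c2ccccc2F)CC1`, which bonds change at the reacting atoms, and how high is the barrier of this step? C4 is the carbonyl carbon of the acyl azide: it is double-bonded to the unlabelled oxygen and has two other neighbours, N8 and C1. N8 is the inner nitrogen of the azide chain N8, N2, N6, drawn with double bonds throughout; N2 bears a formal positive charge and N6 a formal negative one. C1 is a quaternary carbon of a cyclopropane ring: its four neighbours are C4, the two methylene carbons of that ring and a carbon of the fluorophenyl group. The fluorine stands on the phenyl carbon next to the one joined to C1, and no bond to it changes.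

Now the right side of the arrow. N2 and N6 have left as dinitrogen, a neutral molecule with a triple bond between them. In the other product N8 stands between C1 and C4, and C4 has two neighbours, the oxygen and N8, each by a double bond: this is the isocyanate. Setting the two sides against each other gives the bond changes. C1-C4 breaks and N8-N2 breaks. C1-N8 forms. C4-N8 rises to a double bond, and N2-N6 rises to a triple bond. Put in words, the cyclopropyl carbon C1 shifts with all its substituents from C4 to N8, dinitrogen departs from that nitrogen, and the formal charges of the azide chain are gone on the product side. The cyclopropane ring and the fluorophenyl group stand unchanged on both sides of the arrow.

No structure was relaxed in a solvent: each number there rests on single points at the gas-phase geometries and is set against the gas phase; energies are electronic, at B3LYP-D3(BJ)/def2-SVP, the barrier counted from the minimum at the reactant end of the path; 0.5 kcal/mol or less counts as about the same. For this step the calculation gives a barrier of 38.2 kcal/mol in the gas phase. In acetonitrile the conductor-like model lowers the barrier by 0.7 kcal/mol and SMD leaves it unchanged to the tenth of a kcal/mol: the second counts as about the same as in the gas phase. In toluene the conductor-like model lowers the barrier by 0.4 kcal/mol and SMD raises it by 0.1 kcal/mol: both count as about the same as in the gas phase. Acetonitrile and toluene leave the barrier about where the other does, 0.3 kcal/mol apart, both in the conductor-like model. By charge is meant the IAO charge. The labelled atoms are C1, the ring carbon bearing the fluorophenyl group, C4, the carbonyl carbon, and the azide nitrogens N8, N2 and N6; at them C1-N8 forms, C1-C4 breaks, N8-N2 breaks, C4-N8 rises to a double bond and N2-N6 rises to a triple bond. The labelled atoms bear 0.42 e less charge, whatever its sign, at the transition state than at the reactant end of the path. In every 100 steps computed alike whose labelled atoms bear over 0.10 e less charge, signs aside, at the transition state, acetonitrile in the conductor-like model lowers the barrier in 31, raises it in 34 and leaves it about the same in 35: this step belongs to the 31 with the lower barrier; in SMD acetonitrile leaves this step's barrier about the same. On the same geometries the more reliable ωB97M-V/def2-TZVP gives this step a gas-phase barrier of 30.8 kcal/mol.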